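`C[C:2](O)=[O:6].C[C:7](O)=[O:1]`

The forecaster thought of this step as a formal cycloaddition of two carboxylic acid molecules, joined through their carbonyl groups.

What do the drawn structures offer? Partner A is `CC(=O)O`, which bears C2 and O6, and partner B is `CC(=O)O`, which bears O1 and C7. Each molecule brings one carbonyl carbon and one carbonyl oxygen. C2 bonds to O1 of the other molecule and C7 bonds to O6, so a ring closes. C2-O1 and O6-C7 are the new bonds, and C2-O6 and C7-O1 each drop to a single bond. The product is a four-membered ring of C2, O6, C7 and O1. Each ring carbon then carries three oxygen atoms and one methyl group.

How hard should this closure be? The forecaster reasoned that the hydroxyl lone pair would stabilise each carbonyl pi bond. It argued that this stabilisation would be lost as each carbon became tetrahedral. It also reasoned that a four-centre closure of two double bonds would lack a favourable orbital pathway. The forecaster concluded that the step should be strongly uphill in electronic energy. One would then expect a barrier above that of a typical polar addition, and the forecaster guessed a definite value for it.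

What should the transition state look like? The forecaster reasoned that so uphill a step should have a late transition state that resembles the product. Both forming bonds were expected to share one length, somewhere between a van der Waals contact and the final ring bond.

Now to the calculation, and first to the height of the step. Energies are given in electronic energy at ωB97M-V/def2-TZVP//B3LYP-D3(BJ)/def2-SVP in the gas phase, unless something else is named, and a barrier is counted from the separated molecules. A first figure is a barrier of 46.5 kcal/mol in electronic energy above the separated molecules at B3LYP-D3(BJ)/def2-SVP in the gas phase. Next comes a barrier of 46.4 kcal/mol in electronic energy above the separated molecules at ωB97M-V/def2-TZVP//B3LYP-D3(BJ)/def2-SVP in the gas phase. The blind forecast of 52.0 kcal/mol for the barrier in electronic energy above the separated molecules at ωB97M-V/def2-TZVP//B3LYP-D3(BJ)/def2-SVP in the gas phase lies 5.6 kcal/mol over the calculated value.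

What does it cost the two molecules to reach the shape of the saddle point? For the pair, the electronic distortion energy of partner B at B3LYP-D3(BJ)/def2-SVP in the gas phase, 17.3 kcal/mol, is smaller than that of partner A, 23.4 kcal/mol. Between the bent partners the calculation places an electronic interaction energy of 5.9 kcal/mol between the two distorted partners at the transition state at B3LYP-D3(BJ)/def2-SVP in the gas phase. And the frontier orbitals of the two acids? The gap from the HOMO of partner A to the LUMO of partner B at B3LYP-D3(BJ)/def2-SVP, 7.7 eV, and the gap from the HOMO of partner B to the LUMO of partner A at B3LYP-D3(BJ)/def2-SVP, 7.8 eV, are about the same.

The next question concerns the ring as it closes. The optimised structure has C2-O1 measuring 1.78 Å at the transition state. The forecast of 1.85 Å for C2-O1 is 0.07 Å longer than the calculated value and counts as a hit.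

Across the ring stands O6-C7 measuring 1.85 Å. The forecast of 1.85 Å for O6-C7 is exactly the calculated value and counts as a hit.

The path ends with C2-O1 measuring 1.43 Å at the product end of the path and O6-C7 measuring 1.44 Å.

One question remains, and it needs a second measure of the bonds. For this measure, by bond order is meant the Wiberg bond order in the IAO basis, by charge the IAO charge, at B3LYP-D3(BJ)/def2-SVP. The forming bonds show C2-O1 with a bond order of 0.43 at the transition state and O6-C7 with a bond order of 0.37. The former carbonyl bonds carry C2-O6 with a bond order of 1.23 and C7-O1 with a bond order of 1.18. Along the path the bonds change in one stage. C2-O1 stands at 48% of its change in bond order at the transition state, and O6-C7 stands at 42% of its change in bond order. The two forming bonds have made 45% of their change in bond order on average, with a synchronicity of 0.93 at the transition state. The blind forecast that the transition state would be late does not hold: the transition state is central.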